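Question: how far along its path does the saddle point of this step lie, how does that position go with the reaction energy, and does this step go with its class?

The groups at the reacting atoms can be read off the reaction as drawn: `FC(F)[C:5](C(F)F)=[O+:4][O-:8].[OH2:3]>>FC(F)[C:5](C(F)F)([O:4][OH:8])[OH:3]`. Two difluoromethyl groups stand on C5, and the carbon of each carries two fluorine atoms and one hydrogen. The fluorine atoms thus stand one carbon away from C5, and none stands on C5 itself. C5 has a double bond to O4 and bears no hydrogen, which gives it three neighbours. O4 carries a formal positive charge. O8 is bonded to O4 alone and carries a formal negative charge. Neither O4 nor O8 bears any further group. The partner is water, `[OH2:3]`, whose oxygen O3 carries H3 and a second, unnamed hydrogen.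

The step drawn here, read from left to right, is a gas-phase addition of the O-H bond of a single water or alcohol molecule across a carbonyl oxide.

The account of the step follows from the atoms that change their partners. Two bonds form and one breaks. C5-O3 forms, and the water oxygen O3 becomes the fourth neighbour of C5. O8-H3 forms, and the terminal oxygen O8 takes up H3. O3-H3 breaks, and O3 keeps its second hydrogen, which makes it the hydroxyl group of the product. C5-O4 drops to a single bond, and the drawing of the product carries no formal charge on O4 or on O8. O4 and O8 stay bonded to each other on both sides of the arrow. Water is thus divided between the two ends of the chain of C5, O4 and O8: O3 goes to C5, and H3 goes to O8. The product `[OH:8][O:4][C:5]([OH:3])(C(F)F)C(F)F` carries four groups on C5: the hydroxyl group on O3, the hydroperoxy group through O4, and the two difluoromethyl groups, which are drawn alike on both sides. The drawing names the bonds that change, and the position of the saddle point comes from a path followed from that point down to both ends.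

How far a bond has come means the share that it has made of its change in Wiberg bond order between the path's two ends; energies are electronic, at B3LYP-D3(BJ)/def2-SVP, in the gas phase, counted from the complex of the two partners. 2.9 kcal/mol up to the saddle point, -45.2 kcal/mol from end to end of the path. The saddle point in numbers: C5-O3 2.06 Å (bond order 0.29), O8-H3 1.62 Å (bond order 0.19) and O3-H3 1.03 Å (bond order 0.69). At the saddle point the three forming and breaking bonds have come 20% of their way on the mean; its class, 79 steps computed alike, has a median of 27%, with eight of ten from 20% to 32%: this step lies at the lower edge of that span, within a point of its end. Of these steps the half with a reaction energy of -31.0 kcal/mol or under has its saddle points at a median of 23%, the other half at 29%: in this class the bonds have come less far at the saddle points of the more downhill steps; this step is of the more downhill half. The 167 classes computed alike, cut in three by their median reaction energies: in the most downhill third (-107.9 kcal/mol to -35.0 kcal/mol) the classes' saddle points lie at a median of 26%, in the middle third at 39%, in the third at the uphill end (-7.8 kcal/mol to +38.4 kcal/mol) at 51%; this step's class, at -31.0 kcal/mol, is of the middle third; for related steps textbooks know this direction, the more downhill the earlier the saddle point, as the Hammond postulate. Within 7 points of the median of this step's class: there lie eight of ten or more of its steps, and so much a next step of the class has to allow for; less far the more downhill that next step is.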